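In `C[C-:2]([CH:1]=[CH2:7])[N+:5]#[C:4]C(F)F>>C[C:2]1=[CH:1][CH2:7][C:4](C(F)F)=[N:5]1`, one bond has to be made, C4-C7, and none is drawn as broken. The step drawn here, read from left to right, is a 1,5-electrocyclisation of a C-vinyl nitrile ylide. Three further bonds are redrawn: C2-C1 rises to a double bond, C1-C7 drops to a single bond and C4-N5 drops from a triple to a double bond. C2-N5 is drawn single on both sides. The substituents can be read off the same drawing. C4 carries the difluoromethyl group, while C7 is the methylene end of the vinyl group on C2. C2 also bears a methyl group and the formal negative charge, and the formal positive charge stands on N5. Both C2 and C4 are bonded to N5, and C1 links C2 to C7, so closing C4-C7 makes the ring. The product `C[C:2]1=[CH:1][CH2:7][C:4](C(F)F)=[N:5]1` holds a five-membered ring of C2, C1, C7, C4 and N5.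

This leaves several open questions. How long is C4-C7 at the saddle point, and how far has it come? What bond orders do the neighbouring bonds carry there, including C2-N5, drawn alike at both ends? Where on the path does the saddle point lie?

The optimised structure has C4-C7 at 2.44 Å at the transition state, and the closed ring has C4-C7 at 1.50 Å at the product end of the path. By bond order is meant the Wiberg bond order in the IAO basis, by charge the IAO charge, at B3LYP-D3(BJ)/def2-SVP. On that measure the calculation finds a bond order of 0.29 for C4-C7 at the transition state, and C4-C7 stands at 23% of its change in bond order. Along the chain of atoms, the same structure has a bond order of 1.28 for C2-C1, a bond order of 1.62 for C1-C7 and a bond order of 1.41 for C2-N5. As to its place on the path, the saddle point is early, and the path runs in one stage.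

What happens to the charge at the two ends of the new bond on the way to the saddle point? One end is C4 with a charge of -0.10 e at the reactant end of the path, and then C4 with a charge of -0.02 e at the transition state. The other end is C7 with a charge of -0.28 e at the reactant end of the path, and then C7 with a charge of -0.29 e at the transition state.

How high is the climb, and where does the step end? Energies are given in electronic energy at B3LYP-D3(BJ)/def2-TZVP//B3LYP-D3(BJ)/def2-SVP in the gas phase and a barrier is counted from the minimum at the reactant end of the path, unless something else is named. The climb comes out as a barrier of 11.0 kcal/mol in electronic energy above the minimum at the reactant end of the path at B3LYP-D3(BJ)/def2-TZVP//B3LYP-D3(BJ)/def2-SVP in the gas phase. The step closes with a -44.7 kcal/mol reaction energy in electronic energy between the minima at the two ends of the path at B3LYP-D3(BJ)/def2-TZVP//B3LYP-D3(BJ)/def2-SVP in the gas phase. With the geometries unchanged, a better level, ωB97M-V/def2-TZVP, gives this step a reaction energy of -53.5 kcal/mol.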